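In `CO[N:2]=[CH2:6]` the methoxy group sits on N2, through its oxygen, and N2 is doubly bonded to the methylene carbon C6. In `[NH2:1][CH:8]=[CH2:3]` the amino nitrogen N1 carries H1 and is joined to C8, which is doubly bonded to the methylene end C3.

Which bonds must change to reach `[H]/[N:1]=[CH:8]/[CH2:3][N:2](OC)[CH3:6]`? N2-C3 forms and joins the two molecules. C6-H1 forms, and N1-H1 breaks: the hydrogen passes from the amino nitrogen to the methylene carbon. N1-C8 rises to a double bond, C8-C3 drops to a single bond, and C6-N2 drops to a single bond. At the saddle point the reacting atoms N1, C8, C3, N2, C6 and H1 form a ring of six atoms.

How is the height of this saddle point to be counted? For everything below, the level is B3LYP-D3(BJ)/def2-SVP in the gas phase and the energies are given in electronic energy, unless something else is named; a barrier is counted from the separated molecules. The saddle point and the minima on both sides were optimised there, and each of the other levels is a single point on those structures.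

What does the dispersion term do to the number? According to the calculation, at B3LYP-D3(BJ)/def2-SVP, in electronic energy, the D3(BJ) dispersion term lowers the barrier, counted from the separated molecules, by 5.5 kcal/mol.

What does a change to the second level do? Here, in electronic energy in the gas phase, the change from B3LYP-D3(BJ)/def2-SVP to M06-2X/def2-TZVP//B3LYP-D3(BJ)/def2-SVP raises the barrier, counted from the separated molecules, by 9.6 kcal/mol.

And the change to the third one? For this saddle point, in electronic energy in the gas phase, the change from B3LYP-D3(BJ)/def2-SVP to ωB97M-V/def2-TZVP//B3LYP-D3(BJ)/def2-SVP raises the barrier, counted from the separated molecules, by 10.4 kcal/mol.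

How high, then, is the barrier at each level by itself? Computed for this hydrogen transfer with its new N2-C3 bond, the barrier in electronic energy above the separated molecules in the gas phase, always with the saddle point and the minima on both sides as optimised at B3LYP-D3(BJ)/def2-SVP, comes to 35.8 kcal/mol at B3LYP-D3(BJ)/def2-SVP, 41.3 kcal/mol at B3LYP/def2-SVP, 45.4 kcal/mol at M06-2X/def2-TZVP and 46.2 kcal/mol at ωB97M-V/def2-TZVP.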